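In `C[C:5](N)([O:6][N:2]=O)[CH3:4]` the carbon C5 carries four groups: an unlabelled methyl group, an amino group, the methyl carbon C4 and the oxygen O6. O6 is bound in turn to the nitrogen N2, and N2 holds a terminal oxygen by a double bond. C4 and N2 are thus two ends of the chain C4, C5, O6, N2, with C5 and O6 between them.

What must happen to reach `CC(N)=O` and `CN=O`? The whole change is `C[C:5](N)([O:6][N:2]=O)[CH3:4]>>C[C:5](N)=[O:6].O=[N:2][CH3:4]`. The methyl carbon leaves C5 and ends on nitrogen: C5-C4 breaks and C4-N2 forms. The nitrogen leaves the oxygen: O6-N2 breaks. C5-O6, drawn single in the reactant, rises to a double bond in the amide product.

What shape does the saddle point take? The four labelled atoms are all that take part, and at the transition state the reacting atoms form a ring of four atoms. The saddle point and the minima on both sides of it were optimised at B3LYP-D3(BJ)/def2-SVP in the gas phase; every further level named below is a single point on those structures.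

How high is the climb, and how does its number differ from one level to another? A convention comes before any energy: unless something else is named, an energy here is an electronic energy at B3LYP-D3(BJ)/def2-SVP in the gas phase, and a barrier is counted from the minimum at the reactant end of the path.

What does leaving the level of the geometries do to the barrier? For the one such change that the calculation spells out, in electronic energy in the gas phase, the change from B3LYP-D3(BJ)/def2-SVP to ωB97M-V/def2-TZVP//B3LYP-D3(BJ)/def2-SVP raises the barrier, counted from the minimum at the reactant end of the path, by 9.3 kcal/mol.

Which barriers stand at the three levels? Here, keeping the structures of the saddle point and of the minima on both sides as B3LYP-D3(BJ)/def2-SVP gave them, the barrier in electronic energy above the minimum at the reactant end of the path in the gas phase is 46.3 kcal/mol at B3LYP-D3(BJ)/def2-SVP, 47.3 kcal/mol at B3LYP/def2-SVP and 55.6 kcal/mol at ωB97M-V/def2-TZVP.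

What separates the two ends of the path in energy? At the level of the geometries the step has a -15.7 kcal/mol reaction energy in electronic energy between the minima at the two ends of the path at B3LYP-D3(BJ)/def2-SVP in the gas phase. The same method with its dispersion term left out yields a -17.9 kcal/mol reaction energy in electronic energy between the minima at the two ends of the path at B3LYP/def2-SVP//B3LYP-D3(BJ)/def2-SVP in the gas phase. The third level returns a -12.8 kcal/mol reaction energy in electronic energy between the minima at the two ends of the path at ωB97M-V/def2-TZVP//B3LYP-D3(BJ)/def2-SVP in the gas phase.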